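How much does one group on an alkyne carbon matter to a ring-forming step that makes a new bond at that very carbon? The case discussed here has a chloro member, drawn as `CC(=O)[N-:7]/[N+:1](C)=[N:8]/C(F)(F)F.Cl[C:2]#[CH:9]>>CC(=O)[N:7]1[N:1](C)[N:8](C(F)(F)F)[CH:9]=[C:2]1Cl`. The three-nitrogen partner, `CC(=O)[N-:7]/[N+:1](C)=[N:8]/C(F)(F)F`, has a chain of N7, N1 and N8, with formal negative charge on N7 and formal positive charge on N1. N7 bears an acetyl group, N1 a methyl group and N8 a trifluoromethyl group. The alkyne of this member is `Cl[C:2]#[CH:9]`, with chlorine on C2 and hydrogen on C9. The methyl member takes `C[C:2]#[CH:9]` as its alkyne and keeps everything else as drawn.

Two bonds form, N7-C2 and N8-C9, and they close a ring of five atoms: N7, N1, N8, C9 and C2. The group that varies stands directly on C2, an atom that gains a bond in this step. Its neighbour C9 is the carbon of the other new bond. Three questions are open. How high is the barrier in each member? What happens at the transition state to N7-C2, the bond at the varied carbon, and what happens to N8-C9, one atom further off? And where does each step end?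

Barriers are counted from the separated molecules; unless something else is named they are given in electronic energy, in the gas phase, at ωB97M-V/def2-TZVP//B3LYP-D3(BJ)/def2-SVP. On the barrier, the calculation finds that going from the chloro member to the methyl member lowers the barrier in electronic energy above the separated molecules at ωB97M-V/def2-TZVP//B3LYP-D3(BJ)/def2-SVP in the gas phase by 2.2 kcal/mol, from 16.1 kcal/mol to 13.9 kcal/mol.

The inspection of the transition states opens at the varied carbon, where N7-C2 forms. N7-C2 at the transition state of the chloro member, 2.30 Å, is longer than that bond at the transition state of the methyl member, 2.24 Å. This discussion assigns no cause to that difference, as the calculation alone does not supply one.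

The other new bond comes next, along with the question of how far the two bonds have progressed, and for that question bond orders join the distances. Bond orders are Wiberg bond orders in the IAO basis, at B3LYP-D3(BJ)/def2-SVP. The two members are about the same in the N8-C9 distance, the mean share of their change in bond order that the two forming bonds have made and the synchronicity, all at the transition state.

Each member can then be read on its own, with its two new bonds set against each other. N8-C9 at the transition state of the chloro member, 2.11 Å, is shorter than N7-C2, 2.30 Å. In the second member, N8-C9 at the transition state of the methyl member, 2.12 Å, is shorter than N7-C2, 2.24 Å.

How far along the path do these structures stand? The transition state is early in both members.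

The remaining question concerns the far side of the step, where each alkyne has become part of the ring. For the two products, `CC(=O)N1C(Cl)=CN(C(F)(F)F)N1C` and `CC(=O)N1C(C)=CN(C(F)(F)F)N1C`, the reaction energy in electronic energy between the separate, relaxed molecules of the two sides at ωB97M-V/def2-TZVP//B3LYP-D3(BJ)/def2-SVP in the gas phase for the chloro member, -64.3 kcal/mol, is higher than that for the methyl member, -66.3 kcal/mol.

The two barriers can be set side by side once more: the barrier in electronic energy above the separated molecules at B3LYP-D3(BJ)/def2-SVP in the gas phase for the methyl member, 7.3 kcal/mol, is lower than that for the chloro member, 9.9 kcal/mol.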